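On seeing `CC(N(C)C)[CH2:1][CH2:6][NH2:3]` and its two products, the forecaster thought of the step read backwards, as a carbene carbon pushing itself into a carbon-hydrogen bond. As drawn, C1-C6 breaks, C6-H6 breaks and C1-H6 forms. C6 keeps its amino nitrogen N3 and leaves as `[NH2+:3]=[CH-:6]`, and the remainder is `CC(N(C)C)[CH3:1]`, where C1 has become a methyl group.

How high should the barrier be? The forecaster reasoned that two bonds are given up for one new bond, and it reasoned that the lone pair on N3 would pay back only part of that loss. It expected the forward barrier to be the energy cost of the step plus the barrier of the reverse insertion. The forecaster argued that this reverse barrier should count for something, because the nitrogen lone pair would blunt the appetite of the carbene carbon. The dimethylamino group on the carbon beyond C1 was thought to be a spectator that should change nothing of weight.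

What should the transition state look like? The forecaster reasoned that a step costing so much energy would have a transition state close to the products, a late one. It pictured H6 as largely handed over to C1, so that C1-H6 would be the tighter of the two partial bonds to hydrogen. C6-H6 was expected to be the more stretched and more broken one.

Now to the optimised saddle point, beginning with the place of H6. Three named atoms, C1, C6 and H6, form a ring there, and N3 stands outside it. At the start, the geometry has C6-H6 measuring 1.10 Å at the reactant end of the path. For the contact that is being made, the calculation finds C1-H6 measuring 1.51 Å at the transition state. The forecast of 1.28 Å for C1-H6 was 0.23 Å too short.

The next question is the bond that H6 is leaving. The same structure shows C6-H6 measuring 1.20 Å. On this length, the forecast of 1.42 Å for C6-H6 was 0.22 Å too long.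

What of the carbon skeleton? The reactant has C1-C6 measuring 1.53 Å at the reactant end of the path, and the saddle point has C1-C6 measuring 2.35 Å at the transition state. The motion across the top belongs to a single imaginary frequency of 1091i cm-1, and within it C1-H6 makes up 80% of the stretching of the three forming and breaking bonds in the imaginary mode.

Then the height of the barrier. For what comes next, energies are given in electronic energy at ωB97M-V/def2-TZVP//B3LYP-D3(BJ)/def2-SVP in the gas phase, unless something else is named, and a barrier is counted from the minimum at the reactant end of the path. The climb from the amine comes out as a barrier in electronic energy above the minimum at the reactant end of the path at ωB97M-V/def2-TZVP//B3LYP-D3(BJ)/def2-SVP in the gas phase that comes to 82.6 kcal/mol. Set against that value, the blind forecast of 88.0 kcal/mol for the barrier in electronic energy above the minimum at the reactant end of the path at ωB97M-V/def2-TZVP//B3LYP-D3(BJ)/def2-SVP in the gas phase was 5.4 kcal/mol too high.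

How far have the bonds come at the top? A word on the measure: bond orders are Wiberg bond orders in the IAO basis and charges are IAO charges, at B3LYP-D3(BJ)/def2-SVP. For the hydrogen, C1-H6 stands at 30% of its change in bond order at the transition state, and C6-H6 stands at 30% of its change in bond order. For the carbon-carbon bond, C1-C6 stands at 49% of its change in bond order. Over all of them, the three forming and breaking bonds have made 36% of their change in bond order on average. As to the position of the saddle point along the path, the blind forecast that the transition state would be late does not hold: this is an early transition state.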